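`Br[C:1]#[N+:8][O-:6].c1cc([C:5]2=[CH:4]CCC2)co1`

I start with the ring. Five atoms make it up: C1, N8, O6, C4 and C5. I go round it once. C1 is bonded to N8, and N8 to O6, and these three form a chain in one reactant. C4 and C5 are bonded to each other in the other reactant. That leaves two gaps to close: C1 to C5, and O6 to C4.

Here is the step as drawn: `Br[C:1]#[N+:8][O-:6].c1cc([C:5]2=[CH:4]CCC2)co1>>Br[C:1]1=[N:8][O:6][C@@H:4]2CCC[C@:5]12c1ccoc1`. The step drawn here, read from left to right, is a 1,3-dipolar cycloaddition of a nitrile oxide to an alkene.

I take the reactants one at a time. In `Br[C:1]#[N+:8][O-:6]` the chain runs from the bromine through C1 and N8 to O6. C1 carries the bromine. N8 has a formal positive charge and O6 a formal negative charge. C1-N8 is drawn as a triple bond. In `c1cc([C:5]2=[CH:4]CCC2)co1` C4 and C5 are the two ends of the double bond in the carbon ring. C5 carries the furan ring. C4 carries one hydrogen.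

Now the product, `Br[C:1]1=[N:8][O:6][C@@H:4]2CCC[C@:5]12c1ccoc1`. Two bonds form: C1-C5 is a new bond, and O6-C4 is a new bond. C5-C4 drops to a single bond. C1-N8 is drawn as a double bond here, and C1 keeps its bromine. C4 and C5 now belong to both rings. C5 has four carbon neighbours: C1, C4, the furan ring and a methylene of the carbon ring. Good, the structures are clear.

Two things stay open, and I will take each when I reach it: the height of the climb and the place of its top on the path.

Now I need numbers. The level is B3LYP-D3(BJ)/def2-SVP in the gas phase, the energies are given in electronic energy and a barrier is counted from the complex of the two partners, unless something else is named. Bond orders are Wiberg bond orders in the IAO basis and charges are IAO charges. The path has a single stage.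

I watch the two gaps, C1-C5 and O6-C4. 4% into the stretch of the path in which the bonds change, the electronic energy at B3LYP-D3(BJ)/def2-SVP in the gas phase stands at 8.9 kcal/mol above the complex of the two partners; C1-C5 is 2.57 Å long (bond order 0.06), O6-C4 is 2.56 Å long (0.06).

How high is the barrier? The calculation gives a 12.6 kcal/mol barrier at B3LYP-D3(BJ)/def2-SVP in the gas phase, in electronic energy, above the complex of the two partners. Right beside it stands a 15.4 kcal/mol barrier at ωB97M-V/def2-TZVP//B3LYP-D3(BJ)/def2-SVP in the gas phase, in electronic energy, above the complex of the two partners.

Where does the transition state lie? The transition state is reached at 28% of the stretch of the path in which the bonds change. How far have the bond changes come there? Judged by how far the bond changes have come at the transition state, 23% on average (under 40% early, over 60% late), the transition state is early; the per cent of the stretch says where it lies on the way, which is another measure.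

I look again at C1-C5 and O6-C4. 28% into the stretch of the path in which the bonds change, the electronic energy at B3LYP-D3(BJ)/def2-SVP in the gas phase stands at 12.6 kcal/mol above the complex of the two partners; C1-C5 is 2.30 Å long (bond order 0.23), O6-C4 is 2.35 Å long (0.21). From the point at 28% of that stretch the energy has 54.6 kcal/mol yet to fall to the minimum at the product end of the path. The whole step carries a reaction energy of -42.0 kcal/mol at B3LYP-D3(BJ)/def2-SVP in the gas phase, in electronic energy, between the minima at the two ends of the path. This step's reaction energy is better taken from ωB97M-V/def2-TZVP, which on the same geometries gives -52.5 kcal/mol.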